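`CCC(=O)[C:8]1=[CH:6][CH:2]=[CH:1][C@@:9]1(C)[CH:3]=O`

C3-C8 has to be made and C3-C9 has to be broken in this reaction: `CCC(=O)[C:8]1=[CH:6][CH:2]=[CH:1][C@@:9]1(C)[CH:3]=O>>CCC(=O)[C@:8]1([CH:3]=O)[CH:6]=[CH:2][CH:1]=[C:9]1C`. As drawn, from left to right, this step is a [1,5]-sigmatropic shift of an acyl group around a cyclopentadiene ring.

Take the left-hand structure. It holds a five-membered carbon ring, and going round it the atoms run C8, C6, C2, C1, C9 and back to C8. The ring has two double bonds, one between C8 and C6 and one between C2 and C1. C9 is the ring carbon with four single bonds, and it carries a methyl group and a formyl group. C3 is the carbon of that formyl group, with its one hydrogen and its doubly bonded oxygen. C8 carries a propanoyl group, attached through its carbonyl carbon. C6, C2 and C1 each carry one hydrogen.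

Now the right-hand structure. The same five atoms make up the ring, and the ring is still five-membered. The formyl group sits on C8, next to the propanoyl group, and C8 is now the ring carbon with four single bonds. C9 has kept its methyl group and has become a doubly bonded ring atom. The ring double bonds now lie between C6 and C2 and between C9 and C1.

So the bookkeeping runs like this. C8 and C9 are adjacent ring atoms, and C3 passes from one to the other. C3-C9 breaks and C3-C8 forms in the same step. The formyl group stays whole on the way, its hydrogen and oxygen travelling with C3. The double bonds of the ring shift as well: C9-C1 rises to a double bond, C6-C2 rises to a double bond, C8-C6 drops to a single bond and C2-C1 drops to a single bond.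

Both ends of the move bear a substituent. The carbon that gives up C3 holds the methyl group, and the carbon that receives C3 holds the propanoyl group, a second carbonyl group on the same atom in the product. The ring neighbours of these two carbons, C1 and C6, bear hydrogen alone. C9 is a stereocentre on the left, and C8 is one on the right.

How far along the path between these two structures does the saddle point of this step lie?

Counted from the minimum at the reactant end of the path, the energies are electronic, at B3LYP-D3(BJ)/def2-SVP in the gas phase; how far a bond has come is measured by the share made of its change in Wiberg bond order from end to end of the path. The step has a barrier of 16.0 kcal/mol and a reaction energy of +4.1 kcal/mol. The saddle point has C3-C8 at 1.90 Å (bond order 0.42) and C3-C9 at 1.94 Å (bond order 0.38). There the two forming and breaking bonds have come 53% of their way on the mean; in its class, 97 steps computed alike, the median is 50% and eight of ten lie between 48% and 52%: this step lies at the upper edge of that span, within a point of its end. Halved at the median of their reaction energies, -1.7 kcal/mol, these steps show a median of 49% at the saddle points of the half with the lower reaction energies and of 50% in the other half: within a point of each other: in this class the two halves do not part; this step is of the half with the higher reaction energies. Taken class by class, 116 classes computed alike: the classes' saddle points lie at a median of 27% in the third with the most downhill median reaction energies (-107.7 kcal/mol to -31.9 kcal/mol), 40% in the middle third, 51% in the third at the uphill end (-6.0 kcal/mol to +37.8 kcal/mol); this step's class, at -1.7 kcal/mol, belongs to the last third; for related steps textbooks know this direction, the more downhill the earlier the saddle point, as the Hammond postulate. A next step of this step's class has 2 points to allow for around the class's median: eight of ten or more of its steps keep within that.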